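The propyl member: `CCC[C-:4]([C:1](C)=[CH2:2])[N+:8](C)=[CH2:9]>>CCC[C:4]1=[C:1](C)[CH2:2][CH2:9][N:8]1C`. The 2-fluorophenyl member: `C[C:1](=[CH2:2])[C-:4](c1ccccc1F)[N+:8](C)=[CH2:9]>>C[C:1]1=[C:4](c2ccccc2F)[N:8](C)[CH2:9][CH2:2]1`. The two reactions drawn here belong to one class: read from left to right, each is a 1,5-electrocyclisation of a C-vinyl azomethine ylide.

Both reactions use the same chain of five atoms: C2, C1, C4, N8 and C9. C2 is a terminal methylene carbon joined by a double bond to C1, which also carries a methyl group. C4, drawn with a formal negative charge, links C1 to N8. N8, drawn with a formal positive charge, carries a methyl group and is joined by a double bond to the methylene carbon C9. The two chain ends join as the new bond C9-C2 forms, and no bond breaks as drawn. C1-C2 drops to a single bond, N8-C9 drops to a single bond, and C4-C1 rises to a double bond. The one group that differs stands on C4: a propyl group in the propyl member, and in the 2-fluorophenyl member an aryl ring with fluorine on the carbon next to the point of attachment. C4 lies two bonds from C2 and two from C9. Each product is a neutral five-membered ring with one nitrogen atom and one carbon-carbon double bond, and the varied group sits on a carbon of that double bond.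

Either member's barrier starts from the reactant at its lowest located minimum; no structure is optimised anew for either level: the geometries are those of B3LYP-D3(BJ)/def2-SVP; the barriers are given in electronic energy, in the gas phase; gaps of 1.0 kcal/mol or less are left uncalled. At B3LYP-D3(BJ)/def2-SVP one finds a barrier of 8.8 kcal/mol for the propyl member and of 10.5 kcal/mol for the 2-fluorophenyl member, a gap of 1.7 kcal/mol with the propyl member as the lower. At ωB97M-V/def2-TZVP the barrier is 8.2 kcal/mol for the propyl member and 8.9 kcal/mol for the 2-fluorophenyl member; the gap, 0.7 kcal/mol, is too close to call. Going from B3LYP-D3(BJ)/def2-SVP to ωB97M-V/def2-TZVP, the barrier of the propyl member moves by -0.6 kcal/mol, that of the 2-fluorophenyl member by -1.6 kcal/mol; the 2-fluorophenyl member's barrier less the propyl member's makes a gap of +1.7 kcal/mol before the change and of +0.7 kcal/mol after, a move of 1.0 kcal/mol. Taking the counted pairs of the class together, 141 pairs of 99 reactions, a gap moves by 0.4 kcal/mol in the median where a barrier moves by 0.8 kcal/mol (sizes alone), and by 1.1 kcal/mol or less in eight pairs of ten; the order that is called at B3LYP-D3(BJ)/def2-SVP, in 72 pairs, stands at ωB97M-V/def2-TZVP in 59, is turned round in none and is too close to call in 13; the count takes in this pair too. As for a further pair of this class, the gap at B3LYP-D3(BJ)/def2-SVP carries over to ωB97M-V/def2-TZVP as it is, within 1.1 kcal/mol in eight cases of ten; against a gap's 0.4 kcal/mol, a barrier's own median move is 0.8 kcal/mol: twice as much or more; none of these numbers says how accurate either level is. Worked on this pair: a move of 1.0 kcal/mol, within the allowance of 1.1 kcal/mol; the order of the two is called at B3LYP-D3(BJ)/def2-SVP and too close to call at ωB97M-V/def2-TZVP.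

How often such an estimate holds was counted on some computed cases of the class; for further cases it may hold less often.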